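The bonds to be made and broken in `FC(F)(F)[C:9]#[C:2][CH2:8][O:4][S:7]c1ccccc1>>FC(F)(F)[C:9](=[C:2]=[CH2:8])[S@:7](c1ccccc1)=[O:4]` are C9-S7, which forms, and C8-O4, which breaks. As drawn, from left to right, this step is a [2,3]-sigmatropic rearrangement of a propargylic sulfenate to an allenyl sulfoxide. The reactant is an open chain with a ring at one end. A trifluoromethyl group stands on C9, and C9 is joined by a triple bond to C2. C2 carries the methylene carbon C8, which bears two hydrogens and has a single bond to O4. O4 has a single bond to S7, and S7 carries a phenyl ring as its other partner. The five atoms C9, C2, C8, O4 and S7 lie in one unbranched run, and the new bond C9-S7 joins the two ends of that run. The product is an isomer of the reactant. In it, C9 has three partners: the trifluoromethyl group, S7 and C2. C2 stands between two double bonds, and the three carbons C9, C2 and C8 make up an allene with a methylene end at C8. The bond C9-C2, triple in the reactant, is drawn double in the product, and the bond C2-C8, single in the reactant, is drawn double as well. S7 in the product is bonded to C9, to the phenyl ring and to O4. The bond O4-S7 is drawn double, and O4 is a terminal oxygen with no bond to carbon. The product is drawn with a defined configuration at S7, a stereocentre that has no counterpart in the reactant. Neither side carries a formal charge. A reaction energy is the difference between the reactant and the product, each at its lowest located minimum; all energies are electronic energies in the gas phase; both levels are run on one set of geometries, from B3LYP-D3(BJ)/def2-SVP. For this step the calculation gives a reaction energy of -1.1 kcal/mol at M06-2X/def2-TZVP and of -3.7 kcal/mol at ωB97M-V/def2-TZVP, a shift of -2.6 kcal/mol. In this class, with 138 steps counted, the same change of level shifts the reaction energy by -2.6 kcal/mol in the median, by -3.4 kcal/mol to -1.9 kcal/mol in eight of ten; this step, one of those counted, lies inside that span. For a further step of this class, the class's rule gives that step's reaction energy at ωB97M-V/def2-TZVP as the one at M06-2X/def2-TZVP less 2.6 kcal/mol, usually to within 0.8 kcal/mol, as far as that span reaches from the median; it is the shift's spread that the margin measures: how near either level comes to the true value is another matter. Worked on this step, -1.1 kcal/mol less 2.6 kcal/mol makes -3.7 kcal/mol: the value at ωB97M-V/def2-TZVP, to the tenth; taken over unchanged, the value at M06-2X/def2-TZVP would lie 2.6 kcal/mol from the one at ωB97M-V/def2-TZVP.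

How often such an estimate holds was counted on some computed cases of the class; for further cases it may hold less often.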